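`C[N+:3](=[CH2:5])[CH2-:8].Clc1cccc([C:4]#[CH:2])c1>>C[N:3]1[CH2:5][CH:2]=[C:4](c2cccc(Cl)c2)[CH2:8]1`

`C[N+:3](=[CH2:5])[CH2-:8].N#CC[C:4]#[CH:2]>>C[N:3]1[CH2:5][CH:2]=[C:4](CC#N)[CH2:8]1`

The pair shown is made of two reactions of a single class: from left to right as drawn, a 1,3-dipolar cycloaddition of an azomethine ylide to an alkyne each time.

The single change between the two reactions is the group on C4: a 3-chlorophenyl group in the 3-chlorophenyl member, a cyanomethyl group in the cyanomethyl member. The left-hand side of each reaction holds two molecules. One is the azomethine ylide, common to both members, with a formal positive charge on N3, a double bond C5-N3 and a formal negative charge on C8. The other is an alkyne with the triple bond C2-C4, in which C2 carries hydrogen and C4 carries the changed group. The right-hand side holds one molecule, a five-membered ring of N3, C5, C2, C4 and C8, with no formal charges. Two new bonds stand there, C5-C2 and C8-C4. No bond of the left-hand side is gone: C5-N3 drops to a single bond, and C2-C4 is drawn as a double bond. On both sides the changed group stands directly on C4, an atom whose bonds change. In the 3-chlorophenyl member a ring carbon is attached to C4, with the chlorine at the position meta to it. In the cyanomethyl member a methylene carbon is attached to C4, and the cyano group stands on that methylene carbon.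

For both members the reaction energy is taken between the separate, relaxed molecules of the two sides, right-hand side less left-hand side; a difference of 1.0 kcal/mol or less is too close to call; above that, the lower reaction energy is the more negative or less positive one; the four numbers rest on the structures optimised at B3LYP-D3(BJ)/def2-SVP, on which the harmonic frequencies are computed at the same level; neither the level nor the medium changes: each number is a reaction energy at B3LYP-D3(BJ)/def2-SVP in the gas phase; the conditions behind a free energy are an ideal gas at 1 atm for each molecule, and 298.15 K; a product that is one molecule has less free motion than the two reactants had, and only the free energy counts that loss of entropy. For the reaction energy in electronic energy the calculation returns -86.7 kcal/mol for the 3-chlorophenyl member and -89.4 kcal/mol for the cyanomethyl member: the cyanomethyl member is lower in reaction energy by 2.7 kcal/mol. In free energy, -67.8 kcal/mol is computed as the reaction energy of the 3-chlorophenyl member, -70.6 kcal/mol as that of the cyanomethyl member: a difference of 2.8 kcal/mol, and the cyanomethyl member lies lower. On paper, the cyanomethyl member's reaction forwards and the 3-chlorophenyl member's backwards add up to an exchange, whose energy is the cyanomethyl member's reaction energy less the 3-chlorophenyl member's. On going from electronic energy to free energy the reaction energy of the 3-chlorophenyl member shifts by +18.9 kcal/mol, the one of the cyanomethyl member by +18.8 kcal/mol; with its sign, the difference is -2.7 kcal/mol before and -2.8 kcal/mol after the change, 0.1 kcal/mol apart. From 374 reactions of this class 545 pairs were formed and counted: by size, reaction energies shift by 17.7 kcal/mol in the median and differences change by 0.7 kcal/mol; eight in ten differences change by no more than 1.6 kcal/mol; a lower member is named in electronic energy in 468 pairs; in free energy that member stays lower in 429, gives way in none, and the call is too close in 39; that count includes this pair. If a further pair from the class is to be judged, no correction is applied: the difference in electronic energy is taken over in free energy, and eight times out of ten that misses by 1.6 kcal/mol or less; of the 468 ranked pairs the ranking survives in 429; for a single reaction energy the median shift is 17.7 kcal/mol, two times the difference's 0.7 kcal/mol or more; the counts compare one setting with the other and give no verdict on the harmonic treatment. Held against that rule, this pair's difference changes by 0.1 kcal/mol, within the rule's 1.6 kcal/mol; the ranking is the same both times: the cyanomethyl member lies lower in electronic energy and in free energy.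

How often such an estimate holds was counted on some computed cases of the class; for further cases it may hold less often.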